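`[cH:11]1[cH:5][n:10][n:6][cH:1][n:7]1.C/[CH:8]=[CH:4]/Sc1ccccc1>>C[C@H:8]1[C@@H:5]2[CH:11]=[N:7][C@@H:1]([N:6]=[N:10]2)[C@@H:4]1Sc1ccccc1`

`[cH:11]1[cH:5][n:10][n:6][cH:1][n:7]1.CC(C)/[CH:4]=[CH:8]/C>>CC(C)[C@@H:4]1[C@H:1]2[N:6]=[N:10][C@H:5]([CH:11]=[N:7]2)[C@H:8]1C`

Each of the two reactions drawn here, read from left to right, is a Diels-Alder reaction of an azine with an alkene or allene.

The single change between the two structures is the group on C4: the phenylthio member has a sulfur atom there that also carries a phenyl ring, and the isopropyl member has the central carbon of an isopropyl group. The azine is the same molecule in both members, a six-membered ring of three carbon atoms and three nitrogen atoms. Its atoms run in the order C1, N6, N10, C5, C11, N7 around the ring, which places C1 and C5 opposite each other. The alkene is an open chain with the double bond C8-C4; C8 bears a methyl group and one hydrogen, and C4 bears one hydrogen and the varied group. Two bonds form, C5-C8 and C1-C4, and the drawing has no bond that breaks. C8-C4 drops to a single bond. Within the azine, C5-N10, N6-C1, C11-C5 and C1-N7 drop to single bonds, while N10-N6 and C11-N7 rise to double bonds. The varied group sits directly on a reacting atom: C4 is one end of the new bond C1-C4. Each product is a bicycle with C1 and C5 as bridgeheads, joined by three two-atom bridges: N10-N6, C11-N7 and C8-C4. The phenylthio or isopropyl group stays on C4, and the methyl group stays on C8.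

No lower barrier is named where the two lie within 1.0 kcal/mol; the numbers compared are electronic energies in the gas phase; the zero of both barriers is the separated molecules; one set of geometries, from B3LYP-D3(BJ)/def2-SVP, serves both levels. The phenylthio member comes to a barrier of 17.2 kcal/mol at B3LYP-D3(BJ)/def2-SVP, the isopropyl member to one of 16.9 kcal/mol: 0.3 kcal/mol apart, and so too close to call. For the phenylthio member the barrier at ωB97M-V/def2-TZVP is 22.1 kcal/mol, for the isopropyl member it is 20.7 kcal/mol; between the two lies a gap of 1.4 kcal/mol, the isopropyl member being the lower. Set against B3LYP-D3(BJ)/def2-SVP, ωB97M-V/def2-TZVP moves the phenylthio member's barrier by +4.9 kcal/mol and the isopropyl member's by +3.8 kcal/mol; with its sign, as the isopropyl member's barrier less the phenylthio member's, the gap reads -0.3 kcal/mol and then -1.4 kcal/mol: a move of 1.1 kcal/mol. Across 406 counted pairs of 314 reactions in this class, 4.0 kcal/mol is the median size of a barrier's move and 0.6 kcal/mol that of a gap's; eight of ten gaps move by 1.5 kcal/mol or less; where the gap is called at B3LYP-D3(BJ)/def2-SVP, in 254 pairs, the order holds at ωB97M-V/def2-TZVP in 202, turns in 7 and is too close to call in 45; this pair is one of those counted. When a further pair of the class is taken up, the gap at B3LYP-D3(BJ)/def2-SVP stands for the gap at ωB97M-V/def2-TZVP, give or take 1.5 kcal/mol in eight cases of ten; the barriers themselves move at least twice as far: 4.0 kcal/mol in the median against 0.6 kcal/mol; these numbers leave aside how near either level comes to the truth. For this pair the gap's move is 1.1 kcal/mol: within the 1.5 kcal/mol that covers eight cases of ten; and an order that cannot be called at B3LYP-D3(BJ)/def2-SVP is called at ωB97M-V/def2-TZVP: the lower barrier is the isopropyl member's.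

How often such an estimate holds was counted on some computed cases of the class; for further cases it may hold less often.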